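`CC(=O)[CH:6]=[N+:3]=[N-:9].C/[CH:4]=[CH:7]/[N+](=O)[O-]`

Start with the bonds, and keep the labels in view. Two bonds have to be made: C6-C4 forms, and N9-C7 forms. No bond is broken outright. The two molecules that meet are `CC(=O)[CH:6]=[N+:3]=[N-:9]` and `C/[CH:4]=[CH:7]/[N+](=O)[O-]`, and what they give is `CC(=O)[C@@H:6]1[N:3]=[N:9][C@@H:7]([N+](=O)[O-])[C@@H:4]1C`. C6 carries the acetyl group, C7 carries the nitro group, and C4 carries a methyl group. What else changes in the drawing? C4-C7 drops to a single bond, and C6-N3 drops to a single bond as well. At the saddle point the reacting atoms form a ring of five atoms, C6, N3, N9, C7 and C4.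

Now a word on how the energies are counted: unless something else is named, an energy here is an electronic energy at B3LYP-D3(BJ)/def2-SVP in the gas phase, and a barrier is counted from the separated molecules. That is also the level at which the saddle point and the minima on both sides were optimised; every other level named below is a single point on those structures.

Here are your questions. How high is the barrier at the geometry's own level? What does each change of level do to that number? And what does the dispersion term contribute?

Take the dispersion term to begin with: at B3LYP-D3(BJ)/def2-SVP, in electronic energy, the D3(BJ) dispersion term lowers the barrier, counted from the separated molecules, by 8.8 kcal/mol.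

Next come the other levels, one name after another. For the Minnesota level, in electronic energy in the gas phase, the change from B3LYP-D3(BJ)/def2-SVP to M06-2X/def2-TZVP//B3LYP-D3(BJ)/def2-SVP raises the barrier, counted from the separated molecules, by 4.9 kcal/mol. Then you turn to the next one, where in electronic energy in the gas phase, the change from B3LYP-D3(BJ)/def2-SVP to PBE0-D3(BJ)/def2-TZVP//B3LYP-D3(BJ)/def2-SVP raises the barrier, counted from the separated molecules, by 1.6 kcal/mol. Two levels remain, and they share a functional. With the Pople basis set, in electronic energy in the gas phase, the change from B3LYP-D3(BJ)/def2-SVP to ωB97X-D/6-311+G(d,p)//B3LYP-D3(BJ)/def2-SVP raises the barrier, counted from the separated molecules, by 3.1 kcal/mol. With the other basis set, in electronic energy in the gas phase, the change from B3LYP-D3(BJ)/def2-SVP to ωB97X-D/def2-TZVP//B3LYP-D3(BJ)/def2-SVP raises the barrier, counted from the separated molecules, by 6.0 kcal/mol.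

So what are the barriers themselves? You can now take them in at once: on the geometries optimised at B3LYP-D3(BJ)/def2-SVP, the saddle point's and those of the minima on both sides, the barrier in electronic energy above the separated molecules in the gas phase comes to 12.1 kcal/mol at B3LYP-D3(BJ)/def2-SVP, 20.8 kcal/mol at B3LYP/def2-SVP, 16.9 kcal/mol at M06-2X/def2-TZVP, 13.7 kcal/mol at PBE0-D3(BJ)/def2-TZVP, 15.2 kcal/mol at ωB97X-D/6-311+G(d,p) and 18.0 kcal/mol at ωB97X-D/def2-TZVP.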